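Which bonds change in the two fragmentations of `CC[C@@:1]1(c2ccccc2Cl)[CH2:9][C:3](=O)[O:6]1`, how high is each barrier, and what sets the two transition states apart?

Both paths leave from this one reactant and both take it apart into two molecules; what differs is which pair of ring bonds goes. The reactant holds a four-membered ring. Going round that ring, the quaternary carbon C1, which bears the ethyl group and the ortho-chlorophenyl group, is bonded to the methylene carbon C9, C9 to the carbonyl carbon C3, C3 to the ring oxygen O6, and O6 back to C1.

The loss of carbon dioxide path runs `CC[C@@:1]1(c2ccccc2Cl)[CH2:9][C:3](=O)[O:6]1>>CC[C:1](c1ccccc1Cl)=[CH2:9].O=[C:3]=[O:6]`. There C9-C3 breaks and C1-O6 breaks, and C9-C1 rises to a double bond and O6-C3 rises to a double bond. The loss of a ketene path runs `CC[C@@:1]1(c2ccccc2Cl)[CH2:9][C:3](=O)[O:6]1>>CC[C:1](c1ccccc1Cl)=[O:6].O=[C:3]=[CH2:9]`. Here C9-C1 breaks and O6-C3 breaks, and C9-C3 rises to a double bond and C1-O6 rises to a double bond. The pair that breaks on one path is the pair that gains double-bond character on the other. On both paths C3 keeps its carbonyl oxygen, and the ethyl group and the aryl ring stay on C1. What changes is the partner: C3 leaves with O6 on the loss of carbon dioxide path and with C9 on the loss of a ketene path, and C1 keeps the remaining ring atom. The first path ends at the alkene `C=C(CC)c1ccccc1Cl`, the second at the ketone `CCC(=O)c1ccccc1Cl` beside `C=C=O`.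

What do the breaking bonds of each path measure at the transition state? How high is each barrier above the shared reactant?

Take the loss of carbon dioxide path. The optimised saddle point has C9-C3 at 1.73 Å and C1-O6 at 2.24 Å at the transition state of the loss of carbon dioxide path. Following these bonds beyond their lengths needs a scale: by bond order is meant the Wiberg bond order in the IAO basis, at B3LYP-D3(BJ)/def2-SVP. On that scale, the two breaking bonds have made 58% of their change in bond order on average at the transition state of the loss of carbon dioxide path.

The loss of a ketene path comes next, with its own pair of ring bonds. In the calculation its saddle point shows C9-C1 at 2.41 Å and O6-C3 at 1.62 Å at the transition state of the loss of a ketene path, and the two breaking bonds have made 56% of their change in bond order on average.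

The next question needs energies. Energies are given in electronic energy at ωB97M-V/def2-TZVP//B3LYP-D3(BJ)/def2-SVP in the gas phase, unless something else is named, and a barrier is counted from the reactant at its lowest located minimum. For the two saddle points, going from the loss of a ketene path to the loss of carbon dioxide path lowers the barrier in electronic energy above the reactant at its lowest located minimum at ωB97M-V/def2-TZVP//B3LYP-D3(BJ)/def2-SVP in the gas phase by 16.0 kcal/mol, from 57.3 kcal/mol to 41.3 kcal/mol. On the fork set out above, the loss of carbon dioxide path is favoured over the loss of a ketene path, of the paths computed.

What sets the two transition states apart? Start with their place along each path: the transition state is central in both paths. Then comes the joint progress of each breaking pair: the mean share of their change in bond order that the two breaking bonds have made at the transition state of the loss of a ketene path, 56%, and that at the transition state of the loss of carbon dioxide path, 58%, are about the same. How evenly do the two breaking bonds of a path move? Here the synchronicity at the transition state of the loss of carbon dioxide path, 0.59, is smaller than that at the transition state of the loss of a ketene path, 0.76. Which bond of each pair has moved further? C9-C1 is further along than O6-C3 at the transition state of the loss of a ketene path, and at the transition state of the loss of carbon dioxide path, C9-C3 is less advanced than C1-O6.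

How do the two product sides compare in energy? For the separated molecules, the reaction energy in electronic energy between the separate, relaxed molecules of the two sides at ωB97M-V/def2-TZVP//B3LYP-D3(BJ)/def2-SVP in the gas phase on the loss of carbon dioxide path, -4.7 kcal/mol, is lower than that on the loss of a ketene path, 32.6 kcal/mol. The same two saddle points also carry a second pair of barriers: the barrier in electronic energy above the reactant at its lowest located minimum at B3LYP-D3(BJ)/def2-SVP in the gas phase on the loss of a ketene path, 51.0 kcal/mol, is higher than that on the loss of carbon dioxide path, 35.8 kcal/mol.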